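`C[B:9](C)[CH2:6]/[CH:2]=[CH:7]\C1CCC1`

The reactant end of the path is where this case begins: a chain of three carbons, C6, C2 and C7, with boron on one terminus and a carbon ring on the other. B9 carries two methyl groups and is bonded to C6, a methylene carbon. C2 is double-bonded to C7, and C7 holds the ring. As drawn, the reaction is `C[B:9](C)[CH2:6]/[CH:2]=[CH:7]\C1CCC1>>C[B:9](C)[C@@H:7](C1CCC1)[CH:2]=[CH2:6]`. The step drawn here, read from left to right, is a 1,3-borotropic shift of an allylboron compound.

The ring has four carbons and is drawn alike on both sides of the arrow, as are the two methyl groups. The changes lie in the chain and at boron. B9-C7 forms and B9-C6 breaks. C6-C2 rises to a double bond and C2-C7 drops to a single bond. Boron therefore ends on C7, the carbon that holds the ring, and C6 becomes a terminal methylene group. C2 stays bonded to both of its chain neighbours in each drawing. B9 has three carbon neighbours on each side of the arrow: the two methyl carbons and one chain carbon. Only the identity of that chain carbon differs.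

The path itself is a matter of energies and bond orders. Barriers are counted from the minimum at the reactant end of the path; unless something else is named they are given in electronic energy, in the gas phase, at B3LYP-D3(BJ)/def2-SVP. The bond orders are of Wiberg's kind, in the IAO basis. The path runs in one stage.

In the calculation, the atoms to look at are B9 and its two chain partners, C7 and C6: 25% into the stretch of the path in which the bonds change, the electronic energy at B3LYP-D3(BJ)/def2-SVP in the gas phase stands at 10.8 kcal/mol above the minimum at the reactant end of the path; B9-C7 is 2.38 Å long (bond order 0.23), B9-C6 is 1.62 Å long (0.87).

Where does the transition state lie? The transition state comes at 54% of the stretch of the path in which the bonds change. How far have the bond changes come there? Judged by how far the bond changes have come at the transition state, 50% on average (under 40% early, over 60% late), the transition state is central; the per cent of the stretch says where it lies on the way, which is another measure. What do B9-C7 and B9-C6 look like at that point? 54% into the stretch of the path in which the bonds change, the electronic energy at B3LYP-D3(BJ)/def2-SVP in the gas phase stands at 17.0 kcal/mol above the minimum at the reactant end of the path; B9-C7 is 1.84 Å long (bond order 0.58), B9-C6 is 1.83 Å long (0.58).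

How high is the barrier for the passage of B9 from C6 to C7? The calculation finds a 17.0 kcal/mol barrier in electronic energy above the minimum at the reactant end of the path at B3LYP-D3(BJ)/def2-SVP in the gas phase. Beside it stands a 14.3 kcal/mol barrier in electronic energy above the minimum at the reactant end of the path at ωB97M-V/def2-TZVP//B3LYP-D3(BJ)/def2-SVP in the gas phase.

On the product side of the transition state, the bond to look at is B9-C6, and with it B9-C7: 75% into the stretch of the path in which the bonds change, the electronic energy at B3LYP-D3(BJ)/def2-SVP in the gas phase stands at 13.4 kcal/mol above the minimum at the reactant end of the path; B9-C7 is 1.65 Å long (bond order 0.82), B9-C6 is 2.22 Å long (0.30).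

The point at 75% of that stretch is not the path's end: its energy stands 10.6 kcal/mol above the minimum at the product end of the path. The step has a reaction energy of 2.8 kcal/mol in electronic energy between the minima at the two ends of the path at B3LYP-D3(BJ)/def2-SVP in the gas phase.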